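`C[C:6]#[N+:8][C-:3](c1ccco1)[CH:7]=[C:1](C)[CH3:9]>>C/[CH:6]=[N:8]/[C:3](c1ccco1)=[CH:7]\[C:1](C)=[CH2:9]`

`C[C:6]#[N+:8][C-:3](c1c(F)c(F)c(F)c(F)c1F)[CH:7]=[C:1](C)[CH3:9]>>C/[CH:6]=[N:8]/[C:3](c1c(F)c(F)c(F)c(F)c1F)=[CH:7]\[C:1](C)=[CH2:9]`

The two reactions shown share their class: either one, taken from left to right as drawn, is a [1,6] shift of hydrogen from a methyl group, cis to the dipole on the far carbon of the vinyl group, to the nitrile carbon of a C-vinyl nitrile ylide, giving a 2-azatriene.

The reacting chain is the same in both. On the left-hand side of each reaction stands a nitrile ylide. C6 carries a methyl group and a triple bond to N8, N8 is bonded to C3, and C3 carries the vinyl group, with C7 double-bonded to C1. N8 has the formal positive charge and C3 the formal negative one. C1 carries two methyl groups, and one of them, C9, holds H9. On the right-hand side of each reaction stands an uncharged azatriene.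

The right-hand side has one bond that the left-hand side lacks, H9-C6, and one bond is gone, H9-C9. C9 is now a methylene end. C9-C1 rises to a double bond, C7-C3 rises to a double bond and C1-C7 drops to a single bond. The triple bond of the nitrile unit is a double bond on the right-hand side.

The one group changed is the ring on C3: a 2-furyl group in the 2-furyl member, a pentafluorophenyl group in the pentafluorophenyl member. Neither C6 nor C9 carries this ring. It is bonded to C3 on both sides. C3 is an atom whose bond to C7 changes, and it lies two bonds from C6 through N8 and three bonds from C9 through C7 and C1.

The four reaction energies are computed at B3LYP-D3(BJ)/def2-SVP for the gas phase; the structures of reactants and products were optimised once, at B3LYP-D3(BJ)/def2-SVP, and their harmonic frequencies come from that level too; one definition serves both members: right-hand side less left-hand side, taken between the reactant and the product, each at its lowest located minimum; reaction energies are ranked with their signs, the more negative being the lower, and not ranked at 1.0 kcal/mol or less apart; in the zero-point-corrected energy each molecule's electronic energy is raised by the zero-point energy of its harmonic vibrations.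

The reaction energies in electronic energy are -20.5 kcal/mol (the 2-furyl member) and -18.5 kcal/mol (the pentafluorophenyl member); the two differ by 2.0 kcal/mol, with the 2-furyl member the lower.

Taken in the zero-point-corrected energy, the reaction energy is -19.5 kcal/mol in the 2-furyl member's case and -17.2 kcal/mol in the pentafluorophenyl member's; the difference comes to 2.3 kcal/mol, and the lower value belongs to the 2-furyl member.

The pentafluorophenyl member's reaction energy less the 2-furyl member's equals the energy of an exchange on paper, in which the pentafluorophenyl member's reaction runs forwards and the 2-furyl member's backwards.

The shifts from electronic energy to the zero-point-corrected energy are +1.0 kcal/mol (the 2-furyl member) and +1.3 kcal/mol (the pentafluorophenyl member); the difference between the two changes by 0.3 kcal/mol, from +2.0 kcal/mol to +2.3 kcal/mol.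

The count for this class covers 123 pairs built from 113 reactions: one reaction energy shifts by 1.0 kcal/mol and a pair's difference by 0.2 kcal/mol (median sizes); in eight pairs out of ten the difference changes by 0.3 kcal/mol at most; 88 pairs can be ranked in electronic energy, and in the zero-point-corrected energy the ranking is unchanged in 85, reversed in none and lost, as too close, in 3; this pair was itself counted for the class.

Looking ahead to the next pair of this class, take the difference in the zero-point-corrected energy to be its value in electronic energy: within 0.3 kcal/mol of that value eight times out of ten; in 85 of the 88 ranked pairs the lower member stays the same; single reaction energies are shifted at least twice as much, 1.0 kcal/mol against 0.2 kcal/mol in the median; the 0.3 kcal/mol reflects how the differences scatter, not how accurate the harmonic treatment is.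

Carried over unchanged, this pair's difference would be off by 0.3 kcal/mol, within the 0.3 kcal/mol allowed; and the 2-furyl member keeps the lower reaction energy from electronic energy to the zero-point-corrected energy.

How often such an estimate holds was counted on some computed cases of the class; for further cases it may hold less often.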